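In `[N-:6]=[N+:8]=[O:3].CCC[C:7]1=[CH:1]CCCC1>>CCC[C@:7]12CCCC[C@H:1]1[N:6]=[N:8][O:3]2`, the alkene carbon C7 carries a propyl group and a ring methylene, while its partner C1 carries one hydrogen and another ring methylene. The step drawn here, read from left to right, is a 1,3-dipolar cycloaddition of nitrous oxide to an alkene. Nitrous oxide, `[N-:6]=[N+:8]=[O:3]`, is a three-atom chain running N6, N8, O3, with a formal negative charge on the terminal N6, a formal positive charge on the central N8 and no formal charge on the terminal O3. The alkene, `CCC[C:7]1=[CH:1]CCCC1`, is a cyclohexene with the propyl group on one of its two alkene carbons. The product, `CCC[C@:7]12CCCC[C@H:1]1[N:6]=[N:8][O:3]2`, is one bicyclic molecule: a six-membered carbocycle shares an edge with a five-membered ring of one oxygen, two nitrogens and two carbons. O3-C7 and N6-C1 are the new bonds on the product side. O3-N8 drops to a single bond, and C7-C1 drops to a single bond, which is the shared edge. In the product, N6 and N8 are joined by a double bond and carry no formal charge. C7 there bears O3, C1, the propyl group and a ring methylene; C1 bears N6, C7, a hydrogen and a ring methylene. Both carbons are drawn as stereocentres. The comparison is of electronic energies in the gas phase; both levels are run on one set of geometries, from B3LYP-D3(BJ)/def2-SVP; reaction energies are differences between the separate, relaxed molecules of the two sides. At B3LYP-D3(BJ)/def2-SVP this step's reaction energy is -8.9 kcal/mol; at ωB97M-V/def2-TZVP it is -13.5 kcal/mol; the shift is -4.6 kcal/mol. Among the 284 steps counted for this class, the median shift is -4.8 kcal/mol, with eight of ten between -6.0 kcal/mol and -3.9 kcal/mol; among those counted, this step lies inside that span. As to a further step of the class, the reaction energy at ωB97M-V/def2-TZVP is estimated as the one at B3LYP-D3(BJ)/def2-SVP less 4.8 kcal/mol, usually to within 1.2 kcal/mol, that span's farthest reach from its median; such a margin covers the move from one level to the other and says nothing of the error left at the second. This step by the rule: -8.9 kcal/mol less 4.8 kcal/mol comes to -13.7 kcal/mol; the value computed at ωB97M-V/def2-TZVP is -13.5 kcal/mol, 0.2 kcal/mol away, inside the margin; without the median shift the two values lie 4.6 kcal/mol apart.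

How often such an estimate holds was counted on some computed cases of the class; for further cases it may hold less often.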